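Start with the drawing: `c1cncc(/[CH:7]=[CH:6]/[CH2:2][SiH3:5])c1>>c1cncc([C@@H:7]([SiH3:5])[CH:6]=[CH2:2])c1`. On the left, Si5 carries three hydrogens and sits on the methylene carbon C2. C2 is joined to C6, C6 is double-bonded to C7, and C7 carries the pyridine ring. On the right, Si5 sits on C7, which now bears four different groups: silyl, the pyridine ring, a hydrogen and a vinyl group. C2 has become a methylene end, double-bonded to C6.

The step drawn here, read from left to right, is a 1,3-silyl shift of an allylsilane.

What has to change? Si5-C7 forms and Si5-C2 breaks. In the drawing, C6-C7 drops to a single bond and C2-C6 rises to a double bond. The silyl group therefore has to pass from one end of the three-carbon chain to the other.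

How far is silicon from each end carbon on the way across? The path starts from Si5-C2 at 1.91 Å at the reactant end of the path and ends with Si5-C7 at 1.92 Å at the product end of the path. Between them, the optimised saddle point has 2.34 Å for Si5-C7 and 2.42 Å for Si5-C2 at the transition state.

How much of each bond is present there? Here, by bond order is meant the Wiberg bond order in the IAO basis, by charge the IAO charge, at B3LYP-D3(BJ)/def2-SVP. The transition state carries an Si5-C7 bond order of 0.24 at the transition state and an Si5-C2 bond order of 0.21. In the carbon chain, the same structure has a C2-C6 bond order of 1.34 and a C6-C7 bond order of 1.21.

How far has each of the two silicon bonds travelled? In the calculation, Si5-C7 has covered 26% of the way to its product bond order, while Si5-C2 has covered 79% of the way to its product bond order. As for their sequence, along the path Si5-C7 lags behind Si5-C2.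

Where does this structure lie between reactant and product? The two forming and breaking bonds have made 53% of their change in bond order on average at the transition state, and the saddle point is central. Is there any intermediate stage on the way? The path runs in one stage.

What happens to the charges at the three atoms involved? Silicon goes with a charge of 0.63 e on Si5 at the reactant end of the path and a charge of 0.74 e on Si5 at the transition state. The carbon it leaves has a charge of -0.51 e on C2 at the reactant end of the path and a charge of -0.40 e on C2 at the transition state. The carbon it approaches has a charge of -0.15 e on C7 at the reactant end of the path and a charge of -0.27 e on C7 at the transition state.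

How high is the climb to this structure? For the energies, unless the sentence names something else, read every energy as electronic energy at ωB97M-V/def2-TZVP on geometries from B3LYP-D3(BJ)/def2-SVP in the gas phase and every barrier as measured from the reactant at its lowest located minimum. The calculation arrives at a barrier of 47.7 kcal/mol in electronic energy above the reactant at its lowest located minimum at ωB97M-V/def2-TZVP//B3LYP-D3(BJ)/def2-SVP in the gas phase.

And where does the step end? It ends with a reaction energy of 4.6 kcal/mol in electronic energy between the reactant and the product, each at its lowest located minimum at ωB97M-V/def2-TZVP//B3LYP-D3(BJ)/def2-SVP in the gas phase.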